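In `CC(=O)[CH:4]=[N+:2]=[N-:6].COC[C:3](C)=[S:8]>>COC[C@@:3]1(C)[N:6]=[N:2][C@H:4](C(C)=O)[S:8]1`, C4-S8 and N6-C3 are new bonds, C4-N2 drops to a single bond, and S8-C3 drops to a single bond. The step drawn here, read from left to right, is a 1,3-dipolar cycloaddition of a diazo compound to a thiocarbonyl group. The left side holds two molecules. The diazo partner is `CC(=O)[CH:4]=[N+:2]=[N-:6]`, whose chain runs from C4 through N2 to the terminal N6, with a formal positive charge on N2 and a formal negative charge on N6. C4 bears one hydrogen and an acetyl group. The thiocarbonyl partner is `COC[C:3](C)=[S:8]`, in which S8 is the sulfur of the double bond and C3 bears a methyl group and a methoxymethyl group. The right side holds one molecule, `COC[C@@:3]1(C)[N:6]=[N:2][C@H:4](C(C)=O)[S:8]1`, and the drawing gives it no formal charge. Its ring has five atoms, running C3, N6, N2, C4, S8 and back to C3. Of the two ends of the diazo chain, the carbon end C4 takes the sulfur and the nitrogen end N6 takes the thiocarbonyl carbon; N2, the middle atom of the chain, acquires no new partner. C3 and C4 are both stereocentres on the right side, each drawn with a defined configuration, and neither is a stereocentre on the left side. Both reaction energies are differences between the separate, relaxed molecules of the two sides, product side less reactant side; geometries, harmonic frequencies and energies are all computed at B3LYP-D3(BJ)/def2-SVP in the gas phase; the class is one in which two molecules become one; free energies are for ideal gases at 298.15 K, each species at 1 atm. A correction of +17.9 kcal/mol leads from this step's reaction energy of -23.0 kcal/mol in electronic energy to -5.1 kcal/mol in free energy. +15.4 kcal/mol is the entropy term by itself: two freely moving molecules have become one, which trades translation and rotation for vibration; zero-point energy and thermal enthalpy make up the other +2.5 kcal/mol of the correction. Over all 22,021 computed steps in which two molecules become one, whatever their class, none larger than 28 non-hydrogen atoms, +18.1 kcal/mol is the median correction, and from +16.1 kcal/mol to +19.7 kcal/mol lie four in five; so a step of no known class is estimated by its electronic reaction energy plus 18.1 kcal/mol, with 2.0 kcal/mol as the margin. The margin is too narrow for some kinds of joining, though, whose correction is only about 15 kcal/mol. Set apart as this class, 71 counted steps show a median correction of +17.6 kcal/mol, with +16.5 kcal/mol to +18.5 kcal/mol for four in five; the step told here stands inside that range. The class's rule gives a further step's reaction energy in free energy as its electronic reaction energy plus 17.6 kcal/mol, give or take 1.1 kcal/mol, as far as that range reaches from the median; what the margin covers is the correction's spread, not the error of a reaction energy. The coarser rule, worked on this step, gives -4.9 kcal/mol where the calculation has -5.1 kcal/mol: 0.2 kcal/mol apart, inside the coarser rule's margin of 2.0 kcal/mol. The class's rule on this step: -23.0 kcal/mol plus 17.6 kcal/mol gives -5.4 kcal/mol, 0.3 kcal/mol from the computed -5.1 kcal/mol, inside the class's margin of 1.1 kcal/mol; on this step the rule by the count of molecules is the closer of the two.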